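In `COc1cccc([C:4]2=[CH:6][C:7](=O)[C@@H:3]2C)c1` our attention goes to C7-C3, the one bond that has to break; no bond forms as drawn. Let us walk around the four-membered ring on the board. C3 carries the methyl group and a hydrogen, C4 carries the aromatic ring with its methoxy group, C6 carries a hydrogen, and C7 carries the carbonyl oxygen. C4 and C6 share the double bond of the ring.

Now we draw what is left when C7-C3 breaks. C7-C6 rises to a double bond, and C7 then carries two double bonds, one to oxygen and one to C6. C4-C3 rises to a double bond. C6-C4 drops to a single bond. Walking along the product, we pass C3, C4, C6, C7 and the oxygen in a row: an open chain where the reactant has a ring. The methyl group and the aromatic ring keep their bonds throughout.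

These changes are common to both paths, and the fork lies in the new alkene between C3 and C4, which can come out in two ways. One path goes by the name Z-alkene and ends at `C/C=C(/C=C=O)c1cccc(OC)c1`. The other goes by the name E-alkene and ends at `C/C=C(\C=C=O)c1cccc(OC)c1`. Both start from the same reactant and both break the same bond.

Several things are open, and we leave them open for now. How high is the transition state on each path? Do the two transition states differ in the breaking bond, or in the charges on its two carbons? Where does each one stand along its path? And do the two products differ in energy?

Energies come in at this point, and we fix their convention. Unless something else is named, an energy here is an electronic energy at ωB97M-V/def2-TZVP on geometries from B3LYP-D3(BJ)/def2-SVP in the gas phase, and a barrier is counted from the reactant at its lowest located minimum. Both transition states stand over the one reactant, and for their heights the calculation has it that going from the E-alkene path to the Z-alkene path lowers the barrier in electronic energy above the reactant at its lowest located minimum at ωB97M-V/def2-TZVP//B3LYP-D3(BJ)/def2-SVP in the gas phase by 3.4 kcal/mol, from 31.8 kcal/mol to 28.4 kcal/mol. Between the two, the Z-alkene path is favoured over the E-alkene path, of the paths computed.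

We turn to the transition states themselves. Bond orders are Wiberg bond orders in the IAO basis and charges are IAO charges, at B3LYP-D3(BJ)/def2-SVP. We begin with the breaking bond and the two carbons at its ends: the two paths are about the same in the C7-C3 distance, the charge on C7 and the charge on C3, all at the transition state. For the place of each saddle point along its path, the transition state is central in both paths.

Now we move to the other ends of the two paths, the products. The reaction energy in electronic energy between the reactant and the product, each at its lowest located minimum at ωB97M-V/def2-TZVP//B3LYP-D3(BJ)/def2-SVP in the gas phase on the E-alkene path, 1.7 kcal/mol, and that on the Z-alkene path, 2.3 kcal/mol, are about the same.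

Finally we go back to the barriers, in the calculation that supplied the geometries: the barrier in electronic energy above the reactant at its lowest located minimum at B3LYP-D3(BJ)/def2-SVP in the gas phase on the E-alkene path, 28.9 kcal/mol, is higher than that on the Z-alkene path, 25.6 kcal/mol.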